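In `C[CH2:2][CH:7](C)[NH:5][CH3:9]>>C[CH-:7][NH+:5]=[CH2:9].C[CH3:2]` the bonds to make and break are these: C2-H9 forms, C7-C2 breaks and C9-H9 breaks. A carbon-hydrogen bond forms, a carbon-carbon bond breaks, a carbon-hydrogen bond breaks and a carbon-nitrogen single bond becomes a double bond: this step and the other members of its class, steps that start from one molecule, taken from two public data sets and computed anew, share this pattern of bonds. The class takes in which changing bonds share an atom and leaves out all else in a structure; in size the members go up to 10 non-hydrogen atoms.

The starting material, `C[CH2:2][CH:7](C)[NH:5][CH3:9]`, is a secondary amine built on a four-carbon chain. N5 carries one hydrogen and two carbons, C7 and C9. C9 is a methyl carbon on nitrogen, with three hydrogens, and H9 is one of them. C7 is the branch point of the chain: it bears one hydrogen, a methyl group, N5 and C2. C2 is the methylene carbon of an ethyl group, with two hydrogens and the terminal methyl group on it. At the saddle point the reacting atoms C2, C7, N5, C9 and H9 form a ring of five atoms. One molecule gives two. The first of them is ethane, `C[CH3:2]`, in which C2 now bears the former H9 in place of C7. The second is `[CH2:9]=[NH+:5][CH-:7]C`, and what is new in it is the double bond between N5 and C9. C9 is now a methylene end, N5 bears a formal positive charge and keeps its hydrogen, and C7 bears a formal negative charge beside its hydrogen and its methyl group. The two formal charges cancel, and this product is neutral overall.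

B3LYP-D3(BJ)/def2-SVP for energies, geometries and harmonic frequencies alike, an ideal gas at 298.15 K and 1 atm; in this class one molecule passes through the saddle point, and barriers count from the minimum at the reactant end of the path. The Gibbs free energy of activation is the electronic barrier plus the changes in zero-point energy and thermal enthalpy, plus the entropy term, which is minus the temperature times the change in entropy. This step's barrier goes from 74.4 kcal/mol in electronic energy to 68.5 kcal/mol in free energy: by -5.9 kcal/mol. Taken alone the entropy term amounts to -0.9 kcal/mol; with one molecule, translation is kept and rotation nearly so, and what changes is vibration. 69 of this class's steps give a median correction of -6.3 kcal/mol; their middle four fifths span -7.3 kcal/mol to -4.1 kcal/mol; the step told here lies inside that range. On a further step of the class take 6.3 kcal/mol off the electronic barrier and keep a margin of 2.2 kcal/mol: that held in at least four of five counted steps. What the median correction gives here, 68.1 kcal/mol, misses the computed 68.5 kcal/mol by 0.4 kcal/mol: inside the margin. This step's electronic barrier is better taken from ωB97M-V/def2-TZVP, which on the same geometries gives 83.0 kcal/mol.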